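What sits on the reacting atoms? The diene `[CH2:3]=[C:4]1CC[C:2]1=[CH2:6]` has two methylene ends, C3 and C6, each carrying hydrogen and nothing else. C3 is double-bonded to C4 and C6 to C2, and C2 and C4 are joined to each other inside a ring of four carbons, closed by two methylene groups. The alkene `[CH2:9]=[CH:8]C(=O)OC` has its double bond between C8 and C9. C9 is a bare methylene end, and C8 carries the ester group. That ester group is the one substituent on any of C3, C6, C8 and C9.

Which bonds have to change? The whole change is `C1C[C:2](=[CH2:6])[C:4]1=[CH2:3].COC(=O)[CH:8]=[CH2:9]>>COC(=O)[C@H:8]1[CH2:6][C:2]2=[C:4](CC2)[CH2:3][CH2:9]1`. C3-C9 and C6-C8 are the two new bonds. C4-C2 rises to a double bond. C3-C4 drops to a single bond, C2-C6 drops to a single bond, and C9-C8 drops to a single bond.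

Is there a fork at all? The list of bonds offers none, for both paths make the same bonds and reach the same product, `COC(=O)[C@@H]1CCC2=C(CC2)C1`. In both, the reacting atoms form a ring of six atoms at the transition state, and both have the ester carbonyl s-cis to the reacting C8-C9 double bond. What separates them is a name: one is the endo path, the other the exo path. What has to be known is whether that name carries any energy.

From the structures alone, the forecaster reasoned that nothing on the diene could interfere with the ester group in either orientation. The forecaster argued that the four-membered ring would be unaffected by the direction of approach. The forecaster thought that an interaction between the ester carbonyl and C2 and C4 would remain in the endo arrangement, and that it would be weak with a single ester. The forecaster expected that the two barriers would come out essentially the same, with the endo path nominally the lower one.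

What follows is electronic energy at ωB97M-V/def2-TZVP on geometries from B3LYP-D3(BJ)/def2-SVP in the gas phase wherever nothing else is named, with each barrier counted from the separated molecules. The blind forecast that the two barriers would come out about the same does not hold: the barrier in electronic energy above the separated molecules at ωB97M-V/def2-TZVP//B3LYP-D3(BJ)/def2-SVP in the gas phase on the endo path, 15.9 kcal/mol, is lower than that on the exo path, 17.4 kcal/mol.

How wide is the gap between the two paths? The endo path is favoured over the exo path, of the paths computed: the barrier in electronic energy above the separated molecules at ωB97M-V/def2-TZVP//B3LYP-D3(BJ)/def2-SVP in the gas phase of the exo path lies 1.5 kcal/mol above that of the endo path. The blind forecast of 0.6 kcal/mol for the gap between the two barriers in electronic energy above the separated molecules at ωB97M-V/def2-TZVP//B3LYP-D3(BJ)/def2-SVP in the gas phase came out 0.9 kcal/mol too small.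

Now the reaction energies of the two paths. The reaction energy in electronic energy between the separate, relaxed molecules of the two sides at ωB97M-V/def2-TZVP//B3LYP-D3(BJ)/def2-SVP in the gas phase on the endo path, -44.9 kcal/mol, and that on the exo path, -44.8 kcal/mol, are about the same.

The barriers leave open how the transition states are built. Bond orders are Wiberg bond orders in the IAO basis, at B3LYP-D3(BJ)/def2-SVP. Where does each transition state lie on its path? The transition state is early in both paths. Which of the two new bonds has come further in each?

Take the endo path and its optimised structure. C6-C8 at the endo transition state, 2.44 Å, is longer than C3-C9, 2.06 Å, and at the endo transition state, C6-C8 is less advanced than C3-C9. Now the same question for the exo path. C3-C9 at the exo transition state, 2.07 Å, is shorter than C6-C8, 2.43 Å, and at the exo transition state, C3-C9 is further along than C6-C8. What do the two structures look like side by side? The two paths are about the same in the C3-C9 distance, the C6-C8 distance, the share of its change in bond order that C3-C9 has made and the share of its change in bond order that C6-C8 has made, all at the transition state.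

One question remains for a sceptic: does the order of the two barriers hang on the method? The barrier in electronic energy above the separated molecules at B3LYP-D3(BJ)/def2-SVP in the gas phase on the exo path, 10.4 kcal/mol, is higher than that on the endo path, 8.2 kcal/mol.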